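Question: which bonds have to be made and broken, by atom label, in `C[C@@:1]1(C2CC2)[O:4][O:7][O:6][CH2:9]1>>[O:6]=[CH2:9].C/[C:1](C1CC1)=[O+:4]\[O-:7]`, and what does each reacting atom carry on either side of the arrow?

As drawn, from left to right, this step is a cycloreversion of a primary ozonide to a carbonyl oxide and a carbonyl compound.

Answer: C1-C9 and O7-O6 have to break, and both are bonds of the ring. No bond forms between atoms that start apart: C1-O4 rises to a double bond, and O6-C9 rises to a double bond. The reactant, `C[C@:1]1(C2CC2)[CH2:9][O:6][O:7][O:4]1`, has a five-membered ring whose members run C1, O4, O7, O6, C9 and back to C1. Three oxygens form a chain in this ring, and its ends are held by the two carbons: O4 on C1 and O6 on C9. C1 is a stereocentre carrying a methyl group, a cyclopropyl group, O4 and C9. C9 is a methylene carbon with two hydrogens, joined to C1 and O6. The methyl group and the cyclopropyl group stay intact as drawn.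

Cutting C1-C9 and O7-O6 divides the ring into two molecules. O6 and C9 make up formaldehyde, `[CH2:9]=[O:6]`, with O6 now a terminal carbonyl oxygen on C9. C1, O4 and O7 make up the carbonyl oxide `C/[C:1](=[O+:4]\[O-:7])C1CC1`. C1 now bears the methyl group, the cyclopropyl group and the double bond to O4, and it is a stereocentre no longer. O4 is the central oxygen with a formal positive charge, and O7, bonded to it, is terminal with a formal negative charge. As drawn, O7 stands on the same side of the C1-O4 double bond as the methyl group.

Both barriers count from the reactant at its lowest located minimum, at B3LYP-D3(BJ)/def2-SVP in the gas phase, with geometries and harmonic frequencies of that level; in this class one molecule passes through the saddle point. Added here is the change in zero-point energy, the energy that a molecule's vibrations keep even at absolute zero. The barrier goes from 15.5 kcal/mol in electronic energy to 13.5 kcal/mol with zero-point energy: by -2.0 kcal/mol. 32 reactions of the class are counted: their median correction is -2.0 kcal/mol, and four of five run from -2.3 kcal/mol to -1.8 kcal/mol. For a further reaction of the class: its electronic barrier less 2.0 kcal/mol, margin 0.3 kcal/mol: enough in at least four of five counted reactions. Here: 13.5 kcal/mol with the median correction, 13.5 kcal/mol by the calculation: 0.0 kcal/mol apart, inside the margin.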